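The question is how high the barrier of `C/[N:8]=[N+:9](\C)[N-:2]C1CC1.CC(=O)[C:1]#[CH:7]>>CC(=O)[C:1]1=[CH:7][N:8](C)[N:9](C)[N:2]1C1CC1` lies and what its transition state looks like.

The forecaster pictured an electron-rich chain of three nitrogens meeting an alkyne polarised by its acetyl group. The step drawn here, read from left to right, is a 1,3-dipolar cycloaddition of an azimine to an alkyne. Partner A is `C/[N:8]=[N+:9](\C)[N-:2]C1CC1`, which bears N2, N8 and N9, and partner B is `[CH:7]#[C:1]C(C)=O`, which bears C1 and C7.

N8 and N9 each carry a methyl group, N2 carries the cyclopropyl group, and N9 and N2 hold the formal positive and negative charges. C1 carries the acetyl group, and C7 is the terminal carbon with its hydrogen. Two bonds form, N8-C7 and N2-C1, and the product holds a five-membered ring of C1, C7, N8, N9 and N2.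

The forecaster expected partner A to react quickly with partner B. The acetyl group should lower the acceptor orbital of partner B, and the alkyl groups on nitrogen should raise the donor orbital of partner A. The forecaster inferred the height of the barrier from that pairing. A large release of energy on closing the ring should place the transition state early along the path. Both forming bonds should then still be long at that point. The forecaster argued that N2-C1 would stay the longer one. Repulsion between the cyclopropyl group and the acetyl group should keep those atoms apart, and C1 should be the weaker electrophile. N8-C7 should run further ahead, since it would join the smaller methyl-bearing nitrogen to the more electrophilic terminal carbon.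

The calculation comes next, and the orbitals of the two molecules open it. On the orbitals, the calculation places the HOMO of partner A at -5.4 eV at B3LYP-D3(BJ)/def2-SVP and the LUMO of partner B at -1.8 eV at B3LYP-D3(BJ)/def2-SVP. It also places the HOMO of partner B at -7.4 eV at B3LYP-D3(BJ)/def2-SVP and the LUMO of partner A at -0.6 eV at B3LYP-D3(BJ)/def2-SVP. Across these pairs, the gap from the HOMO of partner A to the LUMO of partner B at B3LYP-D3(BJ)/def2-SVP, 3.6 eV, is smaller than the gap from the HOMO of partner B to the LUMO of partner A at B3LYP-D3(BJ)/def2-SVP, 6.8 eV.

Now the energies. What follows is electronic energy at ωB97M-V/def2-TZVP on geometries from B3LYP-D3(BJ)/def2-SVP in the gas phase wherever nothing else is named, with each barrier counted from the separated molecules. The climb to the saddle point comes to a barrier of 9.9 kcal/mol in electronic energy above the separated molecules at ωB97M-V/def2-TZVP//B3LYP-D3(BJ)/def2-SVP in the gas phase. The blind forecast of 12.0 kcal/mol for the barrier in electronic energy above the separated molecules at ωB97M-V/def2-TZVP//B3LYP-D3(BJ)/def2-SVP in the gas phase was 2.1 kcal/mol too high. The step as a whole has a reaction energy in electronic energy between the separate, relaxed molecules of the two sides at ωB97M-V/def2-TZVP//B3LYP-D3(BJ)/def2-SVP in the gas phase that comes to -59.3 kcal/mol.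

Next comes the geometry of the saddle point. It has a single imaginary frequency of 318i cm-1, and N8-C7 makes up 99% of the stretching of the two forming bonds in the imaginary mode. The optimised structure has N8-C7 at 1.78 Å at the transition state. The forecast of 2.15 Å for N8-C7 was 0.37 Å too long. The other new bond stands at N2-C1 at 2.95 Å. The forecast of 2.30 Å for N2-C1 was 0.65 Å too short. The product has N8-C7 at 1.37 Å at the product end of the path and N2-C1 at 1.45 Å.

The last question concerns the look of the transition state. By bond order is meant the Wiberg bond order in the IAO basis, by charge the IAO charge, at B3LYP-D3(BJ)/def2-SVP. How far have the bonds come at this point? The two new bonds show a bond order of 0.55 for N8-C7 at the transition state and a bond order of 0.10 for N2-C1. The remaining bonds of the ring stand at a bond order of 1.19 for N8-N9, a bond order of 1.47 for N9-N2 and a bond order of 2.30 for C7-C1. N8-C7 has made 45% of its change in bond order, while N2-C1 has made 10% of its change in bond order. The two forming bonds have made 27% of their change in bond order on average. The blind forecast that the transition state would be early holds: this is an early transition state.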